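`CC(C)(c1ccco1)[C:1]#[CH:8].C[BH:7]C`

Let us start with what is on the board. C1 is the inner alkyne carbon, and it carries a quaternary carbon. That quaternary carbon holds two methyl groups and a furan ring, joined through the ring carbon next to the ring oxygen. C8 is the terminal alkyne carbon, with one hydrogen of its own. On the other partner, B7 bears two methyl groups and H7. We write the step out in full: `CC(C)(c1ccco1)[C:1]#[CH:8].C[BH:7]C>>CC(C)(c1ccco1)[C:1](=[CH2:8])[B:7](C)C`. Reading across the arrow, C1-B7 forms, C8-H7 forms and B7-H7 breaks, so two bonds form and one breaks. Boron ends up on C1, the carbon that bears the quaternary carbon, and C8 becomes a methylene end.

The step drawn here, read from left to right, is a hydroboration of an alkyne by a free monomeric borane, boron and hydrogen adding to one side over four centres.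

From the structures alone, what might we look for? The forecaster pictured the empty orbital on boron engaging the alkyne, and it reasoned that the hydrogen would migrate in the same stage through one transition state. The forecaster expected the large group on C1 to raise the barrier somewhat. It reasoned that the furan ring and the quaternary carbon should ease the charge building at C1, a premise that is probably mistaken: with boron bonding to C1, the usual picture puts the partial positive charge on C8. The forecaster reasoned that the boron-carbon contact would develop first, and that the hydrogen transfer would trail it. It concluded that B7-H7 would change before C8-H7. The forecaster assumed a strongly exothermic step, and it judged that the transition state should lie early with B7-H7 partly stretched.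

For the numbers from here on, unless something else is named, an energy here is an electronic energy at B3LYP-D3(BJ)/def2-SVP in the gas phase, and a barrier is counted from the complex of the two partners. Likewise, by bond order is meant the Wiberg bond order in the IAO basis.

Now we walk the path from the reactant end, with our eye on C1-B7, C8-H7 and B7-H7: 2% into the stretch of the path in which the bonds change, the electronic energy at B3LYP-D3(BJ)/def2-SVP in the gas phase stands at 3.9 kcal/mol above the complex of the two partners; C1-B7 is 2.43 Å long (bond order 0.15), C8-H7 is 2.37 Å long (0.01), B7-H7 is 1.22 Å long (0.94).

Where does the transition state lie? The transition state comes at 38% of the stretch of the path in which the bonds change. The same three bonds, C1-B7, C8-H7 and B7-H7, deserve a second look here: 38% into the stretch of the path in which the bonds change, the electronic energy at B3LYP-D3(BJ)/def2-SVP in the gas phase stands at 7.1 kcal/mol above the complex of the two partners; C1-B7 is 1.93 Å long (bond order 0.42), C8-H7 is 1.98 Å long (0.07), B7-H7 is 1.24 Å long (0.83).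

On the placing of the saddle point, the blind forecast that the transition state would be early holds: judged by how far the bond changes have come at the transition state, 21% on average (under 40% early, over 60% late), the transition state is early; the per cent of the stretch says where it lies on the way, which is another measure.

How high is that saddle point? The climb comes out as a 7.4 kcal/mol barrier in electronic energy above the complex of the two partners at ωB97M-V/def2-TZVP//B3LYP-D3(BJ)/def2-SVP in the gas phase. Beside it stands a 7.1 kcal/mol barrier in electronic energy above the complex of the two partners at B3LYP-D3(BJ)/def2-SVP in the gas phase. The blind forecast of 11.0 kcal/mol for the barrier in electronic energy above the complex of the two partners at B3LYP-D3(BJ)/def2-SVP in the gas phase was 3.9 kcal/mol too high.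

Do the two new bonds change together or one after the other? Along the path C1-B7 changes before C8-H7. The blind forecast that B7-H7 would change before C8-H7 along the path has the bond orders leaning in its favour: at the transition state they put B7-H7 slightly ahead, though not by enough on every measure for a firm call.

As for the shape of the path, the forecast that the path would run in one stage holds: along the path the bonds change in one stage.

The point at 38% of the stretch of the path in which the bonds change is not the path's end: its energy stands 53.0 kcal/mol above the minimum at the product end of the path. The step shows a -45.9 kcal/mol reaction energy in electronic energy between the minima at the two ends of the path at B3LYP-D3(BJ)/def2-SVP in the gas phase.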